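`C[N+:9](=[CH2:2])[CH2-:6].OC[C:8]#[CH:4]`

Let us begin with what stays the same. In both reactions the alkyne `[CH:4]#[C:8]CO` meets a three-atom unit, C2, N9 and C6, with a methyl group on N9. C2 bonds to C4 and C6 bonds to C8, and those two new bonds close a ring of five atoms, with the hydroxymethyl group on C8. On the board we draw the hydrogen member: `C[N+:9](=[CH2:2])[CH2-:6].OC[C:8]#[CH:4]>>C[N:9]1[CH2:2][CH:4]=[C:8](CO)[CH2:6]1`. Reading along the drawing, C2-N9 drops to a single bond, and C4-C8 goes from a triple bond to the double bond of the ring.

Now the one change. We take the partner `[CH2-:6]/[N+:9](C)=[CH:2]\c1ccc(F)cc1`, where a 4-fluorophenyl group replaces one hydrogen on C2. That group stands directly on an atom that gains a bond. C6, at the other end of the unit, keeps both its hydrogens.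

We have several questions on the board. What does this group do to the barrier? What happens to the bond at C2, and what happens at the other end? How evenly do the two new bonds form, and where does the step end?

Here the level is ωB97M-V/def2-TZVP//B3LYP-D3(BJ)/def2-SVP in the gas phase, energies are told in electronic energy and a barrier is measured from the separated molecules, save where something else is named. In the calculation, going from the hydrogen member to the 4-fluorophenyl member raises the barrier in electronic energy above the separated molecules at ωB97M-V/def2-TZVP//B3LYP-D3(BJ)/def2-SVP in the gas phase by 2.4 kcal/mol, from -2.4 kcal/mol to 0.0 kcal/mol.

Let us look at each transition state in turn. The bond orders are of Wiberg's kind, in the IAO basis, at B3LYP-D3(BJ)/def2-SVP. The group stands on C2. The next bond to ask about is C2-C4, and the optimised structures give us C2-C4 at the transition state of the 4-fluorophenyl member, 2.48 Å, is shorter than that bond at the transition state of the hydrogen member, 2.56 Å. Then we move to the other end of the unit, where C6-C8 at the transition state of the 4-fluorophenyl member, 2.43 Å, is shorter than that bond at the transition state of the hydrogen member, 2.57 Å. Inside the hydrogen member, C2-C4 at the transition state of the hydrogen member, 2.56 Å, and C6-C8, 2.57 Å, are about the same. For the 4-fluorophenyl member we write beside it that C6-C8 at the transition state of the 4-fluorophenyl member, 2.43 Å, is shorter than C2-C4, 2.48 Å.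

Lengths are one measure, and bond orders are another. How far have the forming bonds come? For the pair, the mean share of their change in bond order that the two forming bonds have made at the transition state of the 4-fluorophenyl member, 20%, is larger than that at the transition state of the hydrogen member, 14%. Is one of the two bonds out in front within a member? C2-C4 and C6-C8 are about equally far along at the transition state of the hydrogen member, and at the transition state of the 4-fluorophenyl member, C6-C8 and C2-C4 are about equally far along. How evenly do they change? We find that the synchronicity at the transition state of the hydrogen member, 0.96, and that at the transition state of the 4-fluorophenyl member, 0.97, are about the same. And where do these saddle points lie along the path? In the calculation, the transition state is early in both members.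

Next we turn to the end of the step, the finished ring, where the reaction energy in electronic energy between the separate, relaxed molecules of the two sides at ωB97M-V/def2-TZVP//B3LYP-D3(BJ)/def2-SVP in the gas phase for the 4-fluorophenyl member, -87.4 kcal/mol, is higher than that for the hydrogen member, -88.8 kcal/mol. We also write down the barriers from the method that supplied the geometries: the barrier in electronic energy above the separated molecules at B3LYP-D3(BJ)/def2-SVP in the gas phase for the hydrogen member, -4.6 kcal/mol, is lower than that for the 4-fluorophenyl member, -1.6 kcal/mol.

Now we return to the bond at C2. How does the C2-C4 distance at the transition state go with the barrier in this pair?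

In this pair the lower barrier in electronic energy above the separated molecules at ωB97M-V/def2-TZVP//B3LYP-D3(BJ)/def2-SVP in the gas phase goes with the longer C2-C4 distance at the transition state.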